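One bond has to be made and two have to be broken in `[H]/N=[CH:2]\[CH:7](C)[C:9](=O)[O:6]C>>C[CH:7]=[C:9]=O.[H]/N=[CH:2]\[O:6]C`: C2-O6 forms, C7-C2 breaks and C9-O6 breaks. Besides these, C7-C9 rises to a double bond.

Read the reactant atom by atom. C2 carries a hydrogen and a double bond to nitrogen, and that nitrogen carries a hydrogen of its own. C7 is bonded to C2, to C9 and to a methyl group. C9 is the carbonyl carbon of the ester group, and O6 is the ester oxygen that joins C9 to a second methyl group.

Now read the two products. One molecule goes in and two come out. In `C[CH:7]=[C:9]=O`, C7 keeps its methyl group and C9 keeps its carbonyl oxygen. In `[H]/N=[CH:2]\[O:6]C`, the nitrogen and its double bond to C2 are still in place, and O6 with its methyl group now stands on C2. The oxygen O6 has therefore changed partners, from C9 to C2, and the carbon C7 has lost C2 as a neighbour. The reacting atoms C2, C7, C9 and O6 form a ring of four atoms at the transition state.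

Where do these atoms stand near the start of the stretch in which the bonds change? What follows is electronic energy at B3LYP-D3(BJ)/def2-SVP in the gas phase wherever nothing else is named, with each barrier counted from the minimum at the reactant end of the path. By bond order is meant the Wiberg bond order in the IAO basis. Look at the three bonds named above: at 1% of the stretch of the path in which the bonds change the electronic energy at B3LYP-D3(BJ)/def2-SVP in the gas phase is 23.5 kcal/mol above the minimum at the reactant end of the path, with C2-O6 at 2.20 Å (bond order 0.05), C7-C2 at 1.63 Å (0.91), C9-O6 at 1.36 Å (1.03).

Where does the transition state lie? The transition state lies at 49% of the stretch of the path in which the bonds change. Next look at the same three bonds in the ring of four atoms at this place: at 49% of the stretch of the path in which the bonds change the electronic energy at B3LYP-D3(BJ)/def2-SVP in the gas phase is 76.4 kcal/mol above the minimum at the reactant end of the path, with C2-O6 at 1.68 Å (bond order 0.55), C7-C2 at 2.19 Å (0.33), C9-O6 at 1.63 Å (0.58). The point at 49% of that stretch is not the path's end: its energy stands 43.6 kcal/mol above the minimum at the product end of the path. The step as a whole has a 32.8 kcal/mol reaction energy in electronic energy between the minima at the two ends of the path at B3LYP-D3(BJ)/def2-SVP in the gas phase.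

How high is the pass that the molecule has to cross? The calculation finds a barrier of 76.4 kcal/mol in electronic energy above the minimum at the reactant end of the path at B3LYP-D3(BJ)/def2-SVP in the gas phase. Beside it stands a barrier of 81.3 kcal/mol in electronic energy above the minimum at the reactant end of the path at ωB97M-V/def2-TZVP//B3LYP-D3(BJ)/def2-SVP in the gas phase.

To which end of the reaction does the transition state belong, if the bonds themselves are the measure? Judged by how far the bond changes have come, the transition state is central.

Do the bonds change together or one after the other? Along the path the bonds change in one stage. Each of the three bonds can also be placed on the stretch by itself. For the new bond, C2-O6 reaches half of its change at 47% of the stretch of the path in which the bonds change. For the bond that joins the two carbon atoms C7 and C2, C7-C2 reaches half of its change at 39% of that stretch. For the bond that O6 gives up, C9-O6 reaches half of its change at 51% of that stretch.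

How do the two bonds at O6 compare at the transition state, the one it makes and the one it loses? At the transition state, C2-O6 and C9-O6 are about equally far along.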